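`C[C@H]1C[C:4](=[O:3])c2ccc(-c3ccccc3)cc21.[RuH2:5]<-1<-2(<-[C-]#[O+])<-[P](C(C)C)(C(C)C)CC[NH:6]1CC[P]2(C(C)C)C(C)C>>C[C@H]1C[C@H:4]([O-:3])c2ccc(-c3ccccc3)cc21.[RuH+:5]<-1<-2(<-[P](CC[NH:6]1CC[P]2(C(C)C)C(C)C)(C(C)C)C(C)C)<-[C-]#[O+]`

In the drawing C4-H5 forms while Ru5-H5 breaks. What happens here is the shift of a hydride from a pincer complex of ruthenium to a carbonyl group, as far as the ion pair. In the drawing an arrow marks a bond for which the ligand gives both electrons. The two molecules lie together as a single complex at the start. At the start Ru5 bears carbon monoxide and an amine pincer with two diisopropylphosphino arms. Behind energies and coordinates stands a neural network potential named OrbMol v2. Beside H5, a second hydrogen without a label sits on Ru5, and H6 sits on the amine nitrogen N6. This is one step of the cycle, from a complex taken as already formed. In the ketone, C4 carries O3 and belongs to a five-membered ring fused to a benzene ring; the five-membered ring bears a methyl group, and the benzene ring bears a phenyl group.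

The forecaster saw the structures, the type of step, the method and a remark on the start, and no number. The forecaster judged H5 weakly held and strongly hydridic, and it reasoned that the electron-rich phosphine arms would help H5 leave readily. It regarded the conjugated aryl ketone as only moderately electrophilic and fairly rigid, with the methyl group steering approach to the opposite face (a mistake for this step, as the drawn product has H5 on the same face as the methyl) and the biphenyl unit spreading little of the developing charge. It took H6 on N6 as the key feature, expecting a hydrogen bond to O3 that strengthened as charge built there, which kept the step outer-sphere with no prior ligand loss. It reasoned that charge separation in the gas phase was costly but that the tight contact between alkoxide and amine hydrogen recovered most of that cost, and it expected a modestly uphill step that left an open site on the metal. From this it expected a somewhat late saddle point and a low to moderate barrier, with H5 well along its path, C4-H5 clearly longer than a finished bond and Ru5-H5 moderately stretched.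

The calculation reached a saddle point with H5 between Ru5 and C4. At the top C4-H5 reads 1.54 Å, and at the top Ru5-H5 stands at 1.80 Å. The forecast of 1.60 Å for C4-H5 at the transition state turned out 0.06 Å too long, and the guess of 1.83 Å for Ru5-H5 at the saddle point turned out 0.03 Å too long. At the top O3···H6 reads 1.89 Å, while N6-H6 reads 1.03 Å at the top. O3-C4 is 1.26 Å at the top, and at the top Ru5-N6 stands at 2.18 Å. The angle Ru5-H5-C4 is 146° at the top, and the angle N6-H6-O3 is 148° at the top.

At the finish, C4 carries O3 as an alkoxide with a negative charge, and the ruthenium complex bears the positive charge. The drawing omits it, but at the end H5 is still held by Ru5 as well. At the end H6 is still on N6 and holds O3, and the two ions lie together as a pair. No bond lengths are given for the start and the end, as too few were checked.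

OrbMol v2 imitates ωB97M-V/def2-TZVPD, and a small network taught at that level on similar steps corrected the electronic energies. Zero-point energy is missing from the electronic energies, and a hydrogen moves in this step. The scale is gas-phase electronic energy, from the first minimum. The step crosses an 11.0 kcal/mol barrier. One conformer and arrangement of the partners was followed, and a lower one may exist. Counted from the start, the final form is 9.8 kcal/mol higher. The guess of 11.0 kcal/mol for the barrier met the computed value, and for end minus start the forecast came to 6.0 kcal/mol, 3.8 kcal/mol too low. One barrier of the step, forward or back, is near the method's error.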